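How far along its path does the saddle point of `[CH3:1][OH:3].CC(=O)N(C)C(C)(C)[CH:9]=[O:2]>>[CH2:1]=[O:3].CC(=O)N(C)C(C)(C)[CH2:9][OH:2]` lie, and where does that place this step among others of its kind?

Start with the bonds. Two have to be made, H1-C9 and H3-O2, and two have to be broken, H1-C1 and O3-H3. The step drawn here, read from left to right, is an uncatalysed transfer of two hydrogens from an alcohol to a carbonyl group.

Now look at each molecule in turn. The alcohol on the left is methanol. C1 carries three hydrogens, H1 among them, and O3 carries H3. Apart from these hydrogens, C1 and O3 are bonded only to each other. When H1 leaves C1 and H3 leaves O3, C1 keeps two hydrogens and C1-O3 rises to a double bond. That side of the arrow ends as formaldehyde.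

The other molecule is an aldehyde. Its carbonyl carbon C9 carries one hydrogen and is double-bonded to O2, which bears nothing else. The remaining bond of C9 goes to a saturated carbon that holds two methyl groups and an amide nitrogen, so the neighbour of C9 is a quaternary carbon with no hydrogen on it. That nitrogen bears a methyl group and an acetyl group as well, which makes it a fully substituted amide nitrogen.

On the right of the arrow, the former H1 sits on C9 and the former H3 sits on O2, and C9-O2 drops to a single bond. C9 now carries two hydrogens, and the aldehyde has become a primary alcohol. So one hydrogen, H1, passes from carbon to carbon, from C1 to C9, and the other, H3, passes from oxygen to oxygen, from O3 to O2.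

The rest of the molecule stays as drawn. No carbon-carbon bond forms or breaks in this step. The acetyl group holds a second carbon-oxygen double bond, and it appears unchanged on both sides, as do the amide nitrogen and the two methyl groups. Both sides of the arrow show two neutral molecules.

How far a bond has come means the share that it has made of its change in Wiberg bond order between the path's two ends; energies are electronic, at B3LYP-D3(BJ)/def2-SVP, in the gas phase, counted from the complex of the two partners. 35.6 kcal/mol up to the saddle point, +9.3 kcal/mol from end to end of the path. The saddle point has H1-C9 at 1.32 Å (bond order 0.47), H3-O2 at 1.21 Å (bond order 0.42), H1-C1 at 1.33 Å (bond order 0.45) and O3-H3 at 1.17 Å (bond order 0.46). At the saddle point the four forming and breaking bonds have come 49% of their way on the mean; its class, 125 steps computed alike, has a median of 51%, with eight of ten from 48% to 53%: this step lies at the lower edge of that span, within a point of its end. Cut in two at their median reaction energy, +6.0 kcal/mol, these steps part so: the less uphill half has its saddle points at a median of 50%, the other half at 52%: in this class the bonds have come less far at the saddle points of the less uphill steps; this step is of the more uphill half. Three classes, computed alike and ordered by their median reaction energies, each with that median and, behind it, the median of how far the bonds have come at its saddle points: 68 steps of the kind a 1,3-dipolar cycloaddition of a nitrile oxide to a thiocarbonyl group: -35.1 kcal/mol, 23%; 68 steps of the kind a [2+2] cycloaddition of two ketenes to a cyclobutane-1,3-dione: -27.8 kcal/mol, 39%; this step's own class, 125 steps: +6.0 kcal/mol, 51%. Eight of ten or more of the steps of this step's class keep within 3 points of its median; allow for as much on a next step of the class; less far the less uphill that next step is. At the more reliable ωB97M-V/def2-TZVP the median reaction energy for the 1,3-dipolar cycloaddition of a nitrile oxide to a thiocarbonyl group would be about -45 kcal/mol in place of -35.1 kcal/mol.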